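I start at the reactant end, with both molecules still whole. One partner is `C=C[N:6]=[N+:5]=[N-:9]`, a vinyl group on N6, then N5, then the terminal N9. The other is `C[C:2](C)=[CH:1]C=O`. Here C2 carries two methyl groups and C1 carries the aldehyde group.

I read the product next: `C=C[N:6]1[N:5]=[N:9][C:2](C)(C)[C@@H:1]1C=O`. N6 is now joined to C1. N9 is now joined to C2. So two bonds form, N6-C1 and N9-C2. A ring of five atoms results, made of N6, N5, N9, C2 and C1. C1-C2 drops to a single bond. N6-N5 drops to a single bond as well. N5 and N9 remain doubly bonded in the drawing. The vinyl group stays on N6. The aldehyde group stays on C1. The methyl groups stay on C2.

Now my questions. How high is the climb? Where on the path does the transition state lie? Do the bonds change in one go or in separate stages? How far has each new bond come at a given point?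

I fix my terms. For every bond that I follow, by bond order is meant the Wiberg bond order in the IAO basis. For the energy scale, energies are given in electronic energy at B3LYP-D3(BJ)/def2-SVP in the gas phase, unless something else is named, and a barrier is counted from the complex of the two partners.

I walk in from the reactant side. I watch the two gaps, nitrogen to carbon, at either end of the azide. I stop on the way up and find that at 26% of the stretch of the path in which the bonds change the electronic energy at B3LYP-D3(BJ)/def2-SVP in the gas phase is 18.6 kcal/mol above the complex of the two partners, with N6-C1 at 2.32 Å (bond order 0.15), N9-C2 at 2.27 Å (0.19).

Next I want the top. The reacting atoms form a ring of five atoms there, with the aldehyde's carbonyl group s-trans to the reacting C1-C2 double bond. As for its place, the transition state lies at 44% of the stretch of the path in which the bonds change. I take the verdict as computed: judged by how far the bond changes have come, the transition state is early.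

Now the height. The calculation gives a barrier of 21.4 kcal/mol in electronic energy above the complex of the two partners at B3LYP-D3(BJ)/def2-SVP in the gas phase. On the same geometries, the second level yields a barrier of 26.3 kcal/mol in electronic energy above the complex of the two partners at ωB97M-V/def2-TZVP//B3LYP-D3(BJ)/def2-SVP in the gas phase.

Then the question of stages. I let the computed path speak: along the path the bonds change in one stage.

I ask where each new bond passes its midpoint. For one of them, N9-C2 reaches half of its change at 50% of the stretch of the path in which the bonds change. For the other, N6-C1 reaches half of its change at 60% of that stretch.

I move on, past the top, toward the ring. What remains to look at is the same pair of contacts and the energy that goes with them. On the product side, at 76% of the stretch of the path in which the bonds change the electronic energy at B3LYP-D3(BJ)/def2-SVP in the gas phase is 9.5 kcal/mol above the complex of the two partners, with N6-C1 at 1.85 Å (bond order 0.67), N9-C2 at 1.68 Å (0.80).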